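Let's begin with the structures and ask what sits on each reacting atom: `FC(F)(F)[C:9]#[CH:3].N#CCO[BH:5]OCC#N>>N#CCO[B:5](OCC#N)/[CH:3]=[CH:9]/C(F)(F)F`. What do you see on the carbon end of the left-hand molecule? C9 carries the trifluoromethyl group, and its neighbour C3 carries one hydrogen atom and nothing else beyond the triple bond to C9. And on boron? B5 carries H5 and two oxygen atoms, and each oxygen leads through a methylene group to a cyano group.

Now compare the two sides of the arrow. Where has each atom gone? Boron stands on C3 in the product, and the former H5 stands on C9, the carbon that keeps the trifluoromethyl group. So two bonds form, C3-B5 and C9-H5, and one bond breaks, B5-H5. C3-C9, drawn triple on the left, is drawn double on the right.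

As drawn, from left to right, this step is a hydroboration of an alkyne by a free monomeric borane, boron and hydrogen adding to one side over four centres.

The saddle point and the minima on both sides were optimised at B3LYP-D3(BJ)/def2-SVP, and each of the other levels you will meet today is a single point on those structures. So what are the open questions? How high is the barrier at each level? How far apart are the numbers from one level to the next? And what does the reaction energy come to at each of them?

The setting, unless another is named: electronic energy, B3LYP-D3(BJ)/def2-SVP, the gas phase, with a barrier measured from the separated molecules.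

Take the shifts before the barriers themselves. What does B3LYP/def2-SVP do to the number? Set against B3LYP-D3(BJ)/def2-SVP, B3LYP/def2-SVP//B3LYP-D3(BJ)/def2-SVP raises the barrier, counted from the separated molecules, by 7.8 kcal/mol; both barriers are in electronic energy in the gas phase.

Next come two other basis sets, one after the other. Set against B3LYP-D3(BJ)/def2-SVP, B3LYP-D3(BJ)/6-31G(d)//B3LYP-D3(BJ)/def2-SVP raises the barrier, counted from the separated molecules, by 1.8 kcal/mol; both barriers are in electronic energy in the gas phase. Set against B3LYP-D3(BJ)/def2-SVP, B3LYP-D3(BJ)/def2-TZVP//B3LYP-D3(BJ)/def2-SVP raises the barrier, counted from the separated molecules, by 6.4 kcal/mol; both barriers are in electronic energy in the gas phase.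

Two other functionals remain. Set against B3LYP-D3(BJ)/def2-SVP, ωB97M-V/def2-TZVP//B3LYP-D3(BJ)/def2-SVP raises the barrier, counted from the separated molecules, by 2.8 kcal/mol; both barriers are in electronic energy in the gas phase. Set against B3LYP-D3(BJ)/def2-SVP, ωB97X-D/def2-TZVP//B3LYP-D3(BJ)/def2-SVP raises the barrier, counted from the separated molecules, by 3.7 kcal/mol; both barriers are in electronic energy in the gas phase.

And the barriers themselves? Write them down in the same order of levels, and keep them beside the shifts in your notes. One set of structures, the saddle point and the minima on both sides as optimised at B3LYP-D3(BJ)/def2-SVP, gives a barrier in electronic energy above the separated molecules in the gas phase of 25.2 kcal/mol at B3LYP-D3(BJ)/def2-SVP, 33.0 kcal/mol at B3LYP/def2-SVP, 27.0 kcal/mol at B3LYP-D3(BJ)/6-31G(d), 31.6 kcal/mol at B3LYP-D3(BJ)/def2-TZVP, 28.0 kcal/mol at ωB97M-V/def2-TZVP and 28.9 kcal/mol at ωB97X-D/def2-TZVP.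

Now the reaction energies, in that same order, for the step from the separate molecules on the left to the product on the right. The calculation starts with a -59.6 kcal/mol reaction energy in electronic energy between the separate, relaxed molecules of the two sides at B3LYP-D3(BJ)/def2-SVP in the gas phase. Next comes a -54.6 kcal/mol reaction energy in electronic energy between the separate, relaxed molecules of the two sides at B3LYP/def2-SVP//B3LYP-D3(BJ)/def2-SVP in the gas phase. After that you have a -59.1 kcal/mol reaction energy in electronic energy between the separate, relaxed molecules of the two sides at B3LYP-D3(BJ)/6-31G(d)//B3LYP-D3(BJ)/def2-SVP in the gas phase, and then a -54.9 kcal/mol reaction energy in electronic energy between the separate, relaxed molecules of the two sides at B3LYP-D3(BJ)/def2-TZVP//B3LYP-D3(BJ)/def2-SVP in the gas phase. The two remaining entries are a -56.1 kcal/mol reaction energy in electronic energy between the separate, relaxed molecules of the two sides at ωB97M-V/def2-TZVP//B3LYP-D3(BJ)/def2-SVP in the gas phase and a -56.8 kcal/mol reaction energy in electronic energy between the separate, relaxed molecules of the two sides at ωB97X-D/def2-TZVP//B3LYP-D3(BJ)/def2-SVP in the gas phase.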